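Which groups sit on or next to the reacting atoms in `CC(=O)[N-:2][N+:1](C)=[CH2:9].N#C[CH:3]=[CH2:7]>>CC(=O)[N:2]1[N:1](C)[CH2:9][CH2:7][C@@H:3]1C#N`? An acetyl group sits on N2, a methyl group sits on N1, and a cyano group sits on C3.

As drawn, from left to right, this step is a 1,3-dipolar cycloaddition of an azomethine imine to an alkene.

What is each molecule? The azomethine imine `[CH2:9]=[N+:1](C)[N-:2]C(C)=O` is an open chain with N1 at its centre. N2 stands at one end and carries the formal negative charge beside its acetyl group. N1 carries the formal positive charge, its methyl group and a double bond to C9. C9 is a methylene end with two hydrogens. The alkene `[CH2:7]=[CH:3]C#N` is acrylonitrile, with a double bond between C7 and C3. C7 is a methylene end, and C3 bears one hydrogen and the cyano group.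

Which atoms are joined? The methylene end C9 of the azomethine imine meets the methylene end C7 of the alkene, and the nitrogen end N2 meets C3, the carbon that bears the cyano group. Two bonds form: C9-C7 and N2-C3.

What becomes of the drawn double bonds? C9-N1 drops to a single bond, and C7-C3 drops to a single bond. The acetyl and cyano groups keep their own bonds as drawn.

What shape does the saddle point of this step have? The transition state is exo.

What is new in the product `CC(=O)[N:2]1[C@@H:3](C#N)[CH2:7][CH2:9][N:1]1C`? It holds a five-membered ring of two nitrogens and three carbons, and it has no formal charges. C3 is now a stereocentre, bearing the cyano group, one hydrogen, N2 and C7.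

Electronic energies in the gas phase, barriers from the separated molecules; both levels on geometries from B3LYP-D3(BJ)/def2-SVP.

Between M06-2X/def2-TZVP and ωB97M-V/def2-TZVP this step's barrier moves by +0.2 kcal/mol: from 9.1 kcal/mol to 9.3 kcal/mol.

Over 95 steps of the class, computed alike, that change has a median of -0.2 kcal/mol; its middle eight tenths run from -0.7 kcal/mol to +0.1 kcal/mol: this step lies over the upper end of that span.

The class's median move, -0.2 kcal/mol, is small: what counts on a next step of this class computed alike is the allowance: the barrier at M06-2X/def2-TZVP with the median added came within 0.5 kcal/mol of the barrier at ωB97M-V/def2-TZVP in eight of ten or more of these steps.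

On this step itself 9.1 kcal/mol with the median added gives 8.9 kcal/mol, 0.4 kcal/mol from the 9.3 kcal/mol at ωB97M-V/def2-TZVP: within that allowance; that allowance is the span's longer side: a step can lie beyond the nearer end of the span and within the allowance; taken as it is, the barrier at M06-2X/def2-TZVP misses that at ωB97M-V/def2-TZVP by 0.2 kcal/mol; this step is one of the 95 steps counted.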